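In `C[C:7]1(C)[O:2]O[C@H:3]1[OH:4]>>C[C:7](C)([OH:4])[CH:3]1O[O:2]1` the bonds that have to be made are C7-O4 and C3-O2. The bonds that have to be broken are C7-O2 and C3-O4. In this step two carbon-oxygen bonds form and two carbon-oxygen bonds break; the steps of its class, steps that start from one molecule, taken from two public data sets and computed anew, all share this pattern of bonds between the same elements. For the class it counts which bonds change and which of them share an atom, nothing else in the molecule; no member has more than 9 non-hydrogen atoms.

What is the reactant? It is a dioxetane, a four-membered ring of two carbons and two oxygens. Going round the ring from C7, the atoms are O2, the other ring oxygen and C3, and a carbon-carbon bond closes the ring.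

What sits at the reacting atoms? C7 carries two methyl groups. C3 carries one hydrogen and the hydroxyl group, whose oxygen is O4, and it is the one stereocentre drawn. O2 has no substituent, only its two ring neighbours.

What is new in the product? It holds a three-membered ring made of C3, O2 and the other oxygen, and C3 bears one hydrogen besides these two ring oxygens. C7 now bears the hydroxyl group with O4, next to its two methyl groups, and it stands outside the ring as a substituent on C3.

What shape links the two ends? At the saddle point the reacting atoms C7, O4, C3 and O2 form a ring of four atoms.

Both barriers are electronic energies in the gas phase, counted from the minimum at the reactant end of the path, on geometries from B3LYP-D3(BJ)/def2-SVP. This step's barrier reads 75.6 kcal/mol at M06-2X/def2-TZVP and 72.7 kcal/mol at ωB97M-V/def2-TZVP, a move by -2.9 kcal/mol. The class's own record, 127 steps computed alike: a median move of -5.4 kcal/mol, eight of ten from -6.3 kcal/mol to -3.8 kcal/mol: this step lies over the upper end of that span. With the median of the class added, the barrier at M06-2X/def2-TZVP met the one at ωB97M-V/def2-TZVP within 1.6 kcal/mol in eight of ten or more of the counted steps; the same sum and allowance serve for a next step computed alike. With nothing added this step's barrier at M06-2X/def2-TZVP lies 2.9 kcal/mol from the one at ωB97M-V/def2-TZVP; the class's median brings it to 70.2 kcal/mol, which is 2.5 kcal/mol off: outside the allowance. This step is one of the 127 steps counted.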